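Let us begin by looking at what sits on the reacting atoms: `C[C@@H:8]1[C:2](=O)[CH:6]=[C:5]1c1ccncc1>>C/[CH:8]=[C:5](\c1ccncc1)[CH:6]=[C:2]=O`. The four-membered ring on the left holds C2, C5, C6 and C8. C2 carries the carbonyl oxygen, C8 carries a methyl group and one hydrogen, C6 carries one hydrogen, and C5 carries a pyridine ring, joined through the carbon opposite the ring nitrogen. Reading across the arrow, we see that C2-C8 breaks. C2-C6 rises to a double bond, C5-C8 rises to a double bond, and C6-C5 drops to a single bond.

As drawn, from left to right, this step is an electrocyclic ring opening of a cyclobutenone to a vinylketene.

We work with one set of structures: the saddle point and the minima on both sides are optimised at B3LYP-D3(BJ)/def2-SVP in the gas phase, and every other level we name is a single point on those structures. Three questions stand open. How high is the saddle point above the reactant? On which side of the reactant does the product lie? And how far do the two numbers differ from level to level?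

Energies are given in electronic energy at B3LYP-D3(BJ)/def2-SVP in the gas phase, unless something else is named, and a barrier is counted from the reactant at its lowest located minimum. Opening the ring meets a barrier in electronic energy above the reactant at its lowest located minimum at B3LYP-D3(BJ)/def2-SVP in the gas phase that comes to 25.0 kcal/mol. Across the whole step we write down a -0.5 kcal/mol reaction energy in electronic energy between the reactant and the product, each at its lowest located minimum at B3LYP-D3(BJ)/def2-SVP in the gas phase.

Now we go through the other levels name by name, beginning with the two whose names share a stem with the geometry's own. On the board goes a barrier in electronic energy above the reactant at its lowest located minimum at B3LYP/6-31G(d)//B3LYP-D3(BJ)/def2-SVP in the gas phase that comes to 25.9 kcal/mol, and beside it a 1.8 kcal/mol reaction energy in electronic energy between the reactant and the product, each at its lowest located minimum at B3LYP/6-31G(d)//B3LYP-D3(BJ)/def2-SVP in the gas phase. Set against B3LYP-D3(BJ)/def2-SVP, B3LYP/6-31G(d)//B3LYP-D3(BJ)/def2-SVP moves the barrier, counted from the reactant at its lowest located minimum, by 0.9 kcal/mol, which counts as about the same, both in electronic energy in the gas phase.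

What do we write for B3LYP-D3(BJ)/def2-TZVP? The same structures give a barrier in electronic energy above the reactant at its lowest located minimum at B3LYP-D3(BJ)/def2-TZVP//B3LYP-D3(BJ)/def2-SVP in the gas phase that comes to 23.7 kcal/mol, and the two ends of the step stand at a -2.7 kcal/mol reaction energy in electronic energy between the reactant and the product, each at its lowest located minimum at B3LYP-D3(BJ)/def2-TZVP//B3LYP-D3(BJ)/def2-SVP in the gas phase. As for the shift, set against B3LYP-D3(BJ)/def2-SVP, B3LYP-D3(BJ)/def2-TZVP//B3LYP-D3(BJ)/def2-SVP lowers the barrier, counted from the reactant at its lowest located minimum, by 1.3 kcal/mol, both in electronic energy in the gas phase.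

Now a different functional name, with M06-2X/def2-TZVP. Our next entry is a barrier in electronic energy above the reactant at its lowest located minimum at M06-2X/def2-TZVP//B3LYP-D3(BJ)/def2-SVP in the gas phase that comes to 26.9 kcal/mol, and next to it we place a -1.4 kcal/mol reaction energy in electronic energy between the reactant and the product, each at its lowest located minimum at M06-2X/def2-TZVP//B3LYP-D3(BJ)/def2-SVP in the gas phase. Set against B3LYP-D3(BJ)/def2-SVP, M06-2X/def2-TZVP//B3LYP-D3(BJ)/def2-SVP raises the barrier, counted from the reactant at its lowest located minimum, by 1.9 kcal/mol, both in electronic energy in the gas phase.

Two levels remain, and they carry one functional name with two basis sets. We take the basis set of the geometry's own level to begin with, and the entry is a barrier in electronic energy above the reactant at its lowest located minimum at ωB97X-D/def2-SVP//B3LYP-D3(BJ)/def2-SVP in the gas phase that comes to 29.8 kcal/mol. The ends of the step come with a 3.7 kcal/mol reaction energy in electronic energy between the reactant and the product, each at its lowest located minimum at ωB97X-D/def2-SVP//B3LYP-D3(BJ)/def2-SVP in the gas phase. Set against B3LYP-D3(BJ)/def2-SVP, ωB97X-D/def2-SVP//B3LYP-D3(BJ)/def2-SVP raises the barrier, counted from the reactant at its lowest located minimum, by 4.8 kcal/mol, both in electronic energy in the gas phase.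

The last entry on the board is a barrier in electronic energy above the reactant at its lowest located minimum at ωB97X-D/6-311+G(d,p)//B3LYP-D3(BJ)/def2-SVP in the gas phase that comes to 28.8 kcal/mol. Beside it we write a 2.3 kcal/mol reaction energy in electronic energy between the reactant and the product, each at its lowest located minimum at ωB97X-D/6-311+G(d,p)//B3LYP-D3(BJ)/def2-SVP in the gas phase. For this final pair of columns, set against B3LYP-D3(BJ)/def2-SVP, ωB97X-D/6-311+G(d,p)//B3LYP-D3(BJ)/def2-SVP raises the barrier, counted from the reactant at its lowest located minimum, by 3.8 kcal/mol, both in electronic energy in the gas phase.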